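Start with what sits on the reacting atoms in `N#CC[N:9]=[N+:3]=[N-:6].NC(=O)[CH:5]=[CH2:7]>>N#CC[N:9]1[N:3]=[N:6][CH2:7][C@H:5]1C(N)=O`. The step drawn here, read from left to right, is a 1,3-dipolar cycloaddition of an azide to an alkene. On the left you have two small molecules. The azide carries its three nitrogens in a row: N9, N3, N6. What hangs on that chain? Only N9 bears a substituent, a methylene carbon that in turn carries a cyano group. N3 is drawn with the formal positive charge, and N6, at the open end, with the formal negative charge.

Now the partner, acrylamide. Its double bond runs between C5 and C7. C5 carries one hydrogen and the primary amide group, joined through the carbonyl carbon. C7 is a bare methylene end with its two hydrogens.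

Which atoms meet? Read the labels across the arrow. N9 ends up on C5, the substituted carbon, and N6 ends up on C7, the methylene end. So two bonds form: N9-C5 and N6-C7. What happens to the bonds already there? N9-N3 drops to a single bond, and C5-C7 drops to a single bond. N3-N6 is drawn as a double bond on both sides of the arrow.

What is new in the product? A ring closes through N9, N3, N6, C7 and C5, and the formal charges are gone. N9 now bears three single bonds, to N3, to C5 and to the cyanomethyl arm. C7 is a ring methylene, and C5 is a stereocentre as drawn, bearing hydrogen, the amide group, N9 and C7. The cyano group and the amide group stay as drawn.

Counted from the separated molecules: electronic energies, gas phase, geometries from B3LYP-D3(BJ)/def2-SVP throughout. The barrier of this step: 8.6 kcal/mol at B3LYP-D3(BJ)/def2-SVP; 13.0 kcal/mol at B3LYP-D3(BJ)/def2-TZVP; the move, +4.4 kcal/mol. The class's own record, 443 steps computed alike: a median move of +4.2 kcal/mol, eight of ten from +3.4 kcal/mol to +5.3 kcal/mol: this step lies inside that span. What to allow for on a next step of this class computed alike: 1.1 kcal/mol around the barrier at B3LYP-D3(BJ)/def2-SVP with the class's median added, as in eight of ten or more of these steps. This step's own sum, 12.8 kcal/mol, misses its barrier at B3LYP-D3(BJ)/def2-TZVP by 0.2 kcal/mol: within the allowance.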